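Read as drawn, the groups next to the reacting atoms are a fluorine atom, a methyl group and a methoxymethyl group: `C[C:3](=[CH2:7])[C:2](F)=[CH2:4].COC[CH:9]=[O:5]>>COC[C@H:9]1[CH2:4][C:2](F)=[C:3](C)[CH2:7][O:5]1`. As drawn, from left to right, this step is a hetero-Diels-Alder reaction of a diene with a heterodienophile.

The diene `[CH2:7]=[C:3](C)[C:2](=[CH2:4])F` is a chain of four carbons, C4, C2, C3 and C7, with the double bonds C4-C2 and C3-C7 joined through the single bond C2-C3. Its two inner carbons carry the substituents: the fluorine atom stands on C2 and the methyl group on C3. Its two ends, C4 and C7, are unsubstituted methylene carbons. The heterodienophile `COC[CH:9]=[O:5]` is methoxyacetaldehyde, and its C9-O5 double bond is the aldehyde carbonyl. C9 bears one hydrogen and the methoxymethyl group, and O5 bears nothing further. The ether oxygen of that group is separated from C9 by one methylene carbon and takes no part in the bond changes.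

Two bonds form in this step, and they link the ends of the diene to the ends of the carbonyl: C4-C9 forms between carbon and carbon, and C7-O5 forms between carbon and oxygen. C9-O5 drops to a single bond. C4-C2 and C3-C7 each drop to a single bond, and C2-C3 rises to a double bond. At the saddle point of the step, the reacting atoms form a ring of six atoms, and the shape is exo.

The product `COC[C@H:9]1[CH2:4][C:2](F)=[C:3](C)[CH2:7][O:5]1` has a new six-membered ring of O5 and five carbons, and its one double bond lies between C2, still bearing fluorine, and C3, still bearing methyl. C9 is now a stereocentre, drawn as one configuration, bearing hydrogen, the methoxymethyl group, C4 and O5.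

Electronic energies in the gas phase, barriers from the separated molecules; both levels on geometries from B3LYP-D3(BJ)/def2-SVP. This step's barrier reads 25.5 kcal/mol at M06-2X/def2-TZVP and 24.9 kcal/mol at ωB97M-V/def2-TZVP, a move by -0.6 kcal/mol. In its class, 638 steps computed alike, the same change comes to -0.2 kcal/mol in the median and to between -1.2 kcal/mol and +0.8 kcal/mol in eight of ten: this step lies inside that span. Between M06-2X/def2-TZVP and ωB97M-V/def2-TZVP the class's median move is small, -0.2 kcal/mol: on a next step of this class computed alike it is the allowance that counts: 1.0 kcal/mol around the barrier at M06-2X/def2-TZVP with the median added, as in eight of ten or more of these steps. Held against this step: the sum, 25.3 kcal/mol, lies 0.4 kcal/mol from the barrier at ωB97M-V/def2-TZVP, 24.9 kcal/mol: inside the allowance.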